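`C[C:6]([CH3:10])=[CH:2][CH-:4][N+:1]#[C:9]c1cccc(Cl)c1`

The bonds to make and break are H10-C9 and H10-C10, in this reaction: `C[C:6]([CH3:10])=[CH:2][CH-:4][N+:1]#[C:9]c1cccc(Cl)c1>>C[C:6](=[CH2:10])/[CH:2]=[CH:4]\[N:1]=[CH:9]\c1cccc(Cl)c1`. As drawn, from left to right, this step is a [1,6] shift of hydrogen from a methyl group, cis to the dipole on the far carbon of the vinyl group, to the nitrile carbon of a C-vinyl nitrile ylide, giving a 2-azatriene. The left side is the nitrile ylide, an open chain that runs from C6 through C2 and C4 to N1 and C9, with a double bond between C6 and C2. C4 carries one hydrogen and the formal negative charge. N1 carries the formal positive charge and is triple-bonded to C9. C9 holds a meta-chlorophenyl ring and no hydrogen. C10 is a methyl carbon on C6, and C6 bears a second methyl group. H10 is one of the three hydrogens on C10; it leaves C10 and passes to C9. The right side is the azatriene, an open chain with no formal charges. C10 now holds two hydrogens as a methylene end, and C10-C6 rises to a double bond. C6-C2 drops to a single bond, and C2-C4 rises to a double bond. The carbon-nitrogen triple bond of the left side is drawn as a double bond on the right. C9 now carries the former H10 and the meta-chlorophenyl ring. As drawn, C6 and N1 stand cis across C2-C4, and C4 and the ring stand trans across the carbon-nitrogen double bond. Reaction energies are differences between the reactant and the product, each at its lowest located minimum; both levels are run on one set of geometries, from B3LYP-D3(BJ)/def2-SVP; electronic energies in the gas phase are used throughout. For this step the calculation gives a reaction energy of -24.9 kcal/mol at B3LYP-D3(BJ)/def2-SVP and of -27.6 kcal/mol at ωB97M-V/def2-TZVP; the shift is -2.7 kcal/mol. For this class (166 counted steps), shifts run from -5.5 kcal/mol to -2.6 kcal/mol in eight cases of ten, with a median of -4.0 kcal/mol; this step, not one of those counted, lies inside that span. With a further step of this class in hand, the reaction energy at ωB97M-V/def2-TZVP is estimated as the one at B3LYP-D3(BJ)/def2-SVP less 4.0 kcal/mol, give or take 1.5 kcal/mol (how far that span reaches from its median); such a margin covers the move from one level to the other and says nothing of the error left at the second. On this step: -24.9 kcal/mol less 4.0 kcal/mol gives -28.9 kcal/mol; the calculation at ωB97M-V/def2-TZVP has -27.6 kcal/mol, 1.3 kcal/mol away, inside the margin; taken over unchanged, the value at B3LYP-D3(BJ)/def2-SVP would lie 2.7 kcal/mol from the one at ωB97M-V/def2-TZVP.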